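`CCS/[CH:4]=[CH:7]/[CH:3]=[CH2:6].C[N:9]=[O:2]>>CCS[C@@H:4]1[CH:7]=[CH:3][CH2:6][O:2][N:9]1C`

`[CH2:4]=[CH:7][CH:3]=[CH2:6].C[N:9]=[O:2]>>C[N:9]1[CH2:4][CH:7]=[CH:3][CH2:6][O:2]1`

Read from left to right, both reactions drawn here are of one class: each is a hetero-Diels-Alder reaction of a diene with a heterodienophile.

Both reactions share one partner, nitrosomethane, in which a methyl group stands on N9 and N9 carries a double bond to O2. Both also share a four-carbon conjugated chain running C4, C7, C3, C6, with double bonds at C4-C7 and C3-C6 and a methylene end at C6. In each reaction two bonds form: C4-N9 and C6-O2. No bond breaks. C4-C7, C3-C6 and N9-O2 each drop to a single bond, and C7-C3 rises to a double bond. The one change lies at C4. In the ethylthio member, C4 carries an ethylthio group, joined through sulfur, beside one hydrogen. In the hydrogen member, a hydrogen takes that position, and C4 is a second methylene end. The varied group therefore stands directly on an atom that gains a bond. Each product is a six-membered dihydrooxazine ring of O2, N9, C4, C7, C3 and C6, with the methyl group on N9 and a double bond at C7-C3. In the product of the ethylthio member, the ethylthio group stands on C4, next to N9, and C4 is a stereocentre; in that of the hydrogen member, C4 is a ring methylene.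

No structure is optimised anew in the solvent model: the geometries are the gas-phase ones; the two barriers have the same kind of zero: the separated molecules; the kind of energy and the level stay the same throughout: electronic energy, at B3LYP-D3(BJ)/def2-SVP; gaps of 1.0 kcal/mol or less are left uncalled.

In the gas phase one finds a barrier of 3.1 kcal/mol for the ethylthio member and of 4.5 kcal/mol for the hydrogen member: the two lie 1.4 kcal/mol apart, and the ethylthio member has the lower barrier.

The barriers in a conductor-like polarizable continuum model of toluene are 4.3 kcal/mol for the ethylthio member and 5.2 kcal/mol for the hydrogen member: the two lie 0.9 kcal/mol apart, too close to call.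

From the gas phase to the conductor-like model of toluene the ethylthio member's barrier moves by +1.2 kcal/mol and the hydrogen member's by +0.7 kcal/mol: the gap (the hydrogen member's barrier less the ethylthio member's) goes from +1.4 kcal/mol to +0.9 kcal/mol and so moves by 0.5 kcal/mol.

Taking the counted pairs of the class together, 507 pairs of 515 reactions, the same change of medium moves a barrier by 0.5 kcal/mol in the median and a pair's gap by 0.3 kcal/mol, sizes without sign; eight of ten gaps move by 0.7 kcal/mol or less; the order that is called in the gas phase, in 355 pairs, stands in the conductor-like model of toluene in 337, is turned round in none and is too close to call in 18; this pair is among those counted.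

If a further pair of this class is in question, take the gap in the gas phase as the estimate of the gap in the conductor-like model of toluene, usually to within 0.7 kcal/mol; a single barrier moves further, though by less than twice as much: 0.5 kcal/mol in the median against 0.3 kcal/mol; none of these numbers says how accurate the continuum model is.

The gap of this pair moves by 0.5 kcal/mol, which lies within the 0.7 kcal/mol that covers eight cases of ten; and the order that is called in the gas phase cannot be called in the conductor-like model of toluene.

How often such an estimate holds was counted on some computed cases of the class; for further cases it may hold less often.

Outside that comparison, on the same geometries, the more reliable ωB97M-V/def2-TZVP gives gas-phase barriers of 12.8 kcal/mol for the ethylthio member and 13.8 kcal/mol for the hydrogen member.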